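`Clc1cc(Br)c2c(c1)[C:2](=[O:4])C[C@H](CCc1ccncc1)O2.[RuH:6]<-1<-2<-3<-4<-56(<-[cH]7[cH]1[c]2([cH]5[cH]4[c]73C)C(C)C)<-[NH2:1]CC[N]6S(=O)(C)=O`

Start with the organic partner, a ketone that has no bond to the metal in the drawing. Its carbonyl group, C2-O4, sits in a six-membered oxygen ring fused to a benzene ring bearing chlorine and bromine, and a side chain on the oxygen ring ends in a pyridine group. Here is the step: `Clc1cc(Br)c2c(c1)[C:2](=[O:4])C[C@H](CCc1ccncc1)O2.[RuH:6]<-1<-2<-3<-4<-56(<-[cH]7[cH]1[c]2([cH]5[cH]4[c]73C)C(C)C)<-[NH2:1]CC[N]6S(=O)(C)=O>>Clc1cc(Br)c2c(c1)[C@H:2]([OH:4])C[C@H](CCc1ccncc1)O2.[Ru:6]1<-2<-3<-4<-5<-6([NH:1]CC[N]1S(=O)(C)=O)<-[cH]1[c]2(C)[cH]3[cH]6[c]5([cH]14)C(C)C`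

What sits on the metal? At the start Ru6 carries cymene and a mesylated ethylenediamine, and Ru6 also carries the hydride H6, while the amine nitrogen N1 carries the proton H1. As drawn, the step is a transfer of two hydrogens, one from ruthenium and one from nitrogen, to a carbonyl group. As the drawing has it, C2-H6 and O4-H1 form while Ru6-H6 and N1-H1 break. The neural network potential OrbMol v2 gave the structures and energies. At the start and at the end the two molecules form a single complex, and the aromatic ring on C2 faces the ring ligand of Ru6, and the opposite arrangement was not computed.

The forecaster was given the structures, the type of step, the method and a remark on the start, and no number. The forecaster pictured a concerted but uneven delivery through a six-membered ring, with H6 reaching C2 first and H1 trailing on its way to O4. It reasoned that the sulfonyl group would draw electron density from the metal and dampen the hydride, while making the remaining amine proton more acidic and stabilising the amido product, which offset much of that loss. It judged the ketone activated by the halogens on its aromatic ring, tempered by donation from the ring oxygen, and it expected a stabilising contact between that ring and the hydrogens of the cymene to lower the saddle point. It took the start to be a complex with H1 already engaging O4, and it expected a modest barrier, kept from being very small as nothing around the molecules helped the charge separation. For the end it reasoned that the lost metal-hydride bond and the electron-poor metal were partly offset by donation from the amido nitrogen and by the alcohol staying nearby, and it expected the step to run slightly uphill. At the saddle point it expected C2-H6 still long and Ru6-H6 stretched only a little.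

What did the calculation find? The path runs through to the alcohol, and it is less sure that no ion pair, with the hydride alone moved, lies on the way behind a saddle point of its own. The hydride still bridges metal and carbon at the transition state, nearer to carbon, while the proton is on the move. At the top of the barrier C2-H6 is 1.22 Å, and at the top of the barrier Ru6-H6 comes to 1.88 Å. For C2-H6 at the saddle point the guess stood at 1.55 Å, 0.33 Å too long, and on Ru6-H6 at the saddle point the forecaster named 1.72 Å, which is 0.16 Å too short. O4-H1 reads 1.28 Å at the top of the barrier, and N1-H1 is 1.21 Å at the top of the barrier. O4-C2 comes to 1.32 Å at the top of the barrier, and at the top of the barrier Ru6-N1 reads 2.08 Å. The angle Ru6-H6-C2 is 152° at the top of the barrier, and the angle N1-H1-O4 is 168° at the top of the barrier. No bond lengths are given for the start and the end, as too few were checked.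

And the energies? OrbMol v2 aims to copy ωB97M-V/def2-TZVPD; a small network taught at this level on similar steps corrected its electronic energies. Zero-point energy is left out of the electronic energies, while a hydrogen moves in this step. Barriers count from the starting form, as gas-phase electronic energy. The calculation finds a barrier of 18.7 kcal/mol. The barrier counts from a single conformer and arrangement of the partners, and a lower one is not ruled out. The forecast of 9.0 kcal/mol for the barrier ended up 9.7 kcal/mol too low. The step ends 9.4 kcal/mol above its start, which leaves 9.3 kcal/mol for the reverse step. For end minus start the forecast was 2.0 kcal/mol, 7.4 kcal/mol too low.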